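Start with what the drawing gives you, the groups on and next to the reacting atoms: `C[S@@:7](=O)[O:3][CH2:2][C:9](c1ccco1)=[CH2:8]>>C[S@:7](=O)([CH2:8][C:9](c1ccco1)=[CH2:2])=[O:3]`. As drawn, from left to right, this step is a [2,3] rearrangement of an allyl sulfinate to an allyl sulfone. What does S7 carry in the reactant? It carries a methyl group, a doubly bonded oxygen and O3, which ties it to the methylene carbon C2. What stands next to C2? That is C9, which bears a furan ring, attached through the ring carbon beside the ring oxygen, and the terminal methylene carbon C8, doubly bonded to C9. Which bonds change between the two structures? C8-S7 forms and C2-O3 breaks. C8-C9 drops to a single bond, C9-C2 rises to a double bond, and O3-S7 rises to a double bond. In the product, the methylene carbon on sulfur is C8, and the terminal methylene carbon is C2. At the saddle point the reacting atoms form a ring of five atoms: S7, O3, C2, C9 and C8.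

A solvent model enters by single points alone, on the geometries optimised in the gas phase; all barriers rest on electronic energies from B3LYP-D3(BJ)/def2-SVP; every barrier is taken from the reactant at its lowest located minimum. From a conductor-like polarizable continuum model of acetonitrile to the SMD (solvation model based on density) continuum model of acetonitrile this step's barrier goes from 34.3 kcal/mol to 34.7 kcal/mol: the change of model shifts the barrier by +0.4 kcal/mol. Looking at all 96 counted steps of this class, the same change of model shifts the barrier by +0.5 kcal/mol in the median, and by +0.3 kcal/mol to +0.9 kcal/mol in eight of ten; this step, itself counted, lies within that span. If a further step of this class is in question, to get the barrier in the SMD model of acetonitrile, add 0.5 kcal/mol to the one in the conductor-like model of acetonitrile, plus or minus 0.4 kcal/mol, the span's greatest distance from the median; the margin tells how well the one model's barrier can stand in for the other's, nothing on either model's accuracy; the margin of this class is larger than half of its median shift (0.4 kcal/mol against 0.5 kcal/mol): in eight of ten counted steps the barrier shifts the same way, by +0.3 kcal/mol at one end and +0.9 kcal/mol at the other. Taking this step as the case, 34.3 kcal/mol plus 0.5 kcal/mol is 34.8 kcal/mol, and the calculation in the SMD model of acetonitrile has 34.7 kcal/mol, so that 0.1 kcal/mol lies between the two, inside the margin; the barrier in the conductor-like model of acetonitrile, left as it is, lies 0.4 kcal/mol from the value computed in the SMD model of acetonitrile.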